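Starting from `C/C(N)=C(/C)C=O`, which bonds change in each of three channels, and how high is each barrier?

Read the molecule with its labels on: `C/[C:4]([CH:3]=O)=[C:2](/C)N`. C2 and C4 are joined by the double bond. C2 bears the amino group and a methyl group. C4 bears a methyl group and the formyl carbon C3, and C3 holds the oxygen and the hydrogen H3. For each channel, keep three pictures in mind: the reactant, the saddle point and the product.

Channel 2 is drawn as `C/[C:4]([CH:3]=O)=[C:2](/C)N>>C[CH:4]1[C:3](=O)[C:2]1(C)N`. Here C2-C3 forms, C4-H3 forms and C3-H3 breaks, while C2-C4 drops to a single bond. The product carries a three-membered ring of carbons.

Channel 1 is drawn as `C/[C:4]([CH:3]=O)=[C:2](\N)[CH3:7]>>O=[CH:3][CH3:7].C[C:4]#[C:2]N`, with the methyl carbon on C2 labelled C7. Here C7-C3 forms, C7-C2 breaks and C4-C3 breaks, and C2-C4 rises to a triple bond. The product side is two molecules. The molecule holding C3 and C7 carries the oxygen, and the molecule holding C2 and C4 carries the amino group.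

Channel 3 is drawn as `C/[C:4]([CH:3]=O)=[C:2](/C)N>>C[C:4](=[C:3]=O)[CH:2](C)N`. Here C2-H3 forms and C3-H3 breaks, C4-C3 rises to a double bond and C2-C4 drops to a single bond. In every channel the reacting atoms form a ring of four atoms at the transition state.

What would one guess from these drawings alone? The forecaster judged that channel 2 would have the smallest barrier, since H3 would shift only between directly bonded carbons in a compact transition state. The forecaster thought that channel 3 would come next, since a shift of H3 to C2 should be geometrically awkward. The forecaster expected that channel 1 would have the largest barrier, since moving a methyl group during a fragmentation should demand the most disordered transition state.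

What follows is electronic energy at B3LYP-D3/TZVP in the gas phase wherever nothing else is named, with each barrier counted from the reactant as the data set optimised it on its own. The energies are the RGD1 data set's own, at B3LYP-D3/TZVP; the set assigned each saddle point to its reaction with a trained classifier and reports no path followed from any of them at a DFT level; bond orders and charges are ours, at B3LYP-D3(BJ)/def2-SVP on the data set's geometries. The blind forecast that the barriers would rise in the order channel 2, channel 3 and channel 1 does not hold: in rising order of the barrier in electronic energy at B3LYP-D3/TZVP in the gas phase (above the reactant as the data set optimised it on its own): channel 3, 59.9 kcal/mol; channel 1, 98.8 kcal/mol, and channel 2, 98.8 kcal/mol, about the same.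

Now look inside the saddle points. The bond orders are of Wiberg's kind, in the IAO basis and the charges are IAO charges, at B3LYP-D3(BJ)/def2-SVP on the data set's geometries. Take channel 2 to begin with: C2-C3 stands at 69% of its change in bond order at the transition state of channel 2, C4-H3 stands at 33% of its change in bond order, and C3-H3 stands at 42% of its change in bond order. Channel 1 comes next: C7-C3 stands at 54% of its change in bond order at the transition state of channel 1, C7-C2 stands at 76% of its change in bond order, and C4-C3 stands at 14% of its change in bond order. For channel 3 there are two bonds to ask about: C2-H3 stands at 37% of its change in bond order at the transition state of channel 3, and C3-H3 stands at 48% of its change in bond order.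

Now set two of the barriers side by side: the barrier in electronic energy at B3LYP-D3/TZVP in the gas phase (above the reactant as the data set optimised it on its own) of channel 3 lies 38.9 kcal/mol below that of channel 1. No winner is named among these channels: the data set holds further channels from this reactant that are not told here.

What sets the saddle points apart, bond by bond? At the transition state of channel 1, C4-C3 is less advanced than C7-C3, and at the transition state of channel 1, C4-C3 is less advanced than C7-C2. At the transition state of channel 2, C4-H3 is less advanced than C2-C3, and at the transition state of channel 2, C3-H3 is less advanced than C2-C3. The transition state is central in all three channels. On the hydrogen, the calculation sets side by side H3 with a charge of 0.16 e at the transition state of channel 2 and H3 with a charge of 0.00 e at the transition state of channel 3. Last come the product sides: in rising order of the reaction energy in electronic energy at B3LYP-D3/TZVP in the gas phase (between the molecules of the two sides, each as the data set optimised it on its own): channel 3, 15.4 kcal/mol; channel 2, 35.2 kcal/mol; channel 1, 49.0 kcal/mol.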